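`C=CC[N+:5](=[CH2:7])[O-:3].C/[CH:2]=[CH:4]/C(F)(F)F`

Five atoms carry the whole change: C7, N5 and O3 of `C=CC[N+:5](=[CH2:7])[O-:3]`, and C2 and C4 of `C/[CH:2]=[CH:4]/C(F)(F)F`. At the saddle point these reacting atoms form a ring of five atoms, and the approach is exo. Endo and exo go by the alkene's methyl group here, and not by its trifluoromethyl group.

What has to happen within that set of atoms? C7 is the methylene end of the first molecule, doubly bonded to the positively charged N5, which also holds the negatively charged O3 and an allyl group. C2 bears a methyl group, C4 the trifluoromethyl group. C7-C2 forms and O3-C4 forms. C7-N5 drops to a single bond, and C2-C4 drops to a single bond. The product is `C=CC[N:5]1[CH2:7][C@@H:2](C)[C@H:4](C(F)(F)F)[O:3]1`, with the allyl group still on N5.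

Where do the structures come from? The saddle point and the minima on both sides were optimised at B3LYP-D3(BJ)/def2-SVP in the gas phase. Every other level named below is a single point on those structures.

How is the height of this step counted? Throughout, energies are given in electronic energy at B3LYP-D3(BJ)/def2-SVP in the gas phase, unless something else is named, and a barrier is counted from the separated molecules.

How does the number differ when the same structures are evaluated elsewhere? Take the same functional with the other basis set as the opening case: in electronic energy in the gas phase, the change from B3LYP-D3(BJ)/def2-SVP to B3LYP-D3(BJ)/def2-TZVP//B3LYP-D3(BJ)/def2-SVP raises the barrier, counted from the separated molecules, by 6.6 kcal/mol.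

What does the second functional do to the number? With its own basis set, in electronic energy in the gas phase, the change from B3LYP-D3(BJ)/def2-SVP to M06-2X/6-31G(d)//B3LYP-D3(BJ)/def2-SVP raises the barrier, counted from the separated molecules, by 1.2 kcal/mol. With the basis set of the previous paragraph, in electronic energy in the gas phase, the change from B3LYP-D3(BJ)/def2-SVP to M06-2X/def2-TZVP//B3LYP-D3(BJ)/def2-SVP raises the barrier, counted from the separated molecules, by 7.4 kcal/mol.

And the third functional? Here in electronic energy in the gas phase, the change from B3LYP-D3(BJ)/def2-SVP to ωB97X-D/def2-TZVP//B3LYP-D3(BJ)/def2-SVP raises the barrier, counted from the separated molecules, by 8.6 kcal/mol.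

Which heights stand behind these shifts? In the same order of levels, keeping the structures of the saddle point and of the minima on both sides as B3LYP-D3(BJ)/def2-SVP gave them, the barrier in electronic energy above the separated molecules in the gas phase is 6.2 kcal/mol at B3LYP-D3(BJ)/def2-SVP, 12.8 kcal/mol at B3LYP-D3(BJ)/def2-TZVP, 7.4 kcal/mol at M06-2X/6-31G(d), 13.7 kcal/mol at M06-2X/def2-TZVP and 14.8 kcal/mol at ωB97X-D/def2-TZVP.

What does the ring closure release, level by level? At the geometry's own level the calculation finds a reaction energy of -32.9 kcal/mol in electronic energy between the separate, relaxed molecules of the two sides at B3LYP-D3(BJ)/def2-SVP in the gas phase. The next level has a reaction energy of -24.3 kcal/mol in electronic energy between the separate, relaxed molecules of the two sides at B3LYP-D3(BJ)/def2-TZVP//B3LYP-D3(BJ)/def2-SVP in the gas phase. The two single points with the second functional come out as a reaction energy of -43.3 kcal/mol in electronic energy between the separate, relaxed molecules of the two sides at M06-2X/6-31G(d)//B3LYP-D3(BJ)/def2-SVP in the gas phase and a reaction energy of -34.3 kcal/mol in electronic energy between the separate, relaxed molecules of the two sides at M06-2X/def2-TZVP//B3LYP-D3(BJ)/def2-SVP in the gas phase. The remaining level yields a reaction energy of -32.4 kcal/mol in electronic energy between the separate, relaxed molecules of the two sides at ωB97X-D/def2-TZVP//B3LYP-D3(BJ)/def2-SVP in the gas phase.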